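I start with what is drawn. The first molecule is `CC(=O)/[CH:8]=[N+:9](/C)[O-:4]`. C8 carries one hydrogen and an acetyl group, and it is double-bonded to N9. N9 bears a methyl group and a formal positive charge. O4 hangs on N9 with a formal negative charge. The second molecule is `C[Se][CH:2]=[CH2:5]`. C2 carries the methylseleno group. C5 is a plain methylene end.

Now the product, `C[Se][C@H:2]1[C@@H:8](C(C)=O)[N:9](C)[O:4][CH2:5]1`. I trace its ring: C2, C8, N9, O4, C5, back to C2. Five atoms. I commit to the bond list. C8-C2 forms. O4-C5 forms. C8-N9 drops to a single bond. C2-C5 drops to a single bond. In the product the selenium group and the acetyl group sit on neighbouring ring carbons. The saddle point is the exo one, with the acetyl carbonyl group s-trans to the C8-N9 double bond and the reacting atoms in a ring of five atoms.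

How high is the barrier? And which number do I mean when I say that? I fix a convention before anything else: what follows is electronic energy at ωB97M-V/def2-TZVP on geometries from B3LYP-D3(BJ)/def2-SVP in the gas phase wherever nothing else is named, with each barrier counted from the separated molecules.

On that footing, the calculation finds a 15.1 kcal/mol barrier in electronic energy above the separated molecules at ωB97M-V/def2-TZVP//B3LYP-D3(BJ)/def2-SVP in the gas phase.

That is the bare number. Next I let the nuclei vibrate. What does zero-point energy do? Here going from electronic energy to electronic energy with zero-point energy at B3LYP-D3(BJ)/def2-SVP in the gas phase raises the barrier, counted from the separated molecules, by 1.2 kcal/mol.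

Next the thermal terms. The same saddle point shows a 15.7 kcal/mol barrier in enthalpy above the separated molecules at ωB97M-V/def2-TZVP//B3LYP-D3(BJ)/def2-SVP in the gas phase.

Now the step I care about, since two molecules become one. How does free energy change things? Computed for this pair, going from electronic energy to free energy (harmonic, 1 atm) at B3LYP-D3(BJ)/def2-SVP in the gas phase raises the barrier, counted from the separated molecules, by 14.8 kcal/mol.

The saddle point then stands as a 29.9 kcal/mol barrier in free energy (harmonic, 1 atm) above the separated molecules at ωB97M-V/def2-TZVP//B3LYP-D3(BJ)/def2-SVP in the gas phase.

Soft vibrations are treated harmonically there. What if they are handled otherwise? The answer is a 30.2 kcal/mol barrier in free energy (low modes after Grimme, 1 atm) above the separated molecules at ωB97M-V/def2-TZVP//B3LYP-D3(BJ)/def2-SVP in the gas phase.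

One choice remains. The standard state of a free energy for dissolved species is a fixed reference concentration of one mole per litre for every species, in place of a reference pressure. With that reference and the harmonic treatment I get a 28.0 kcal/mol barrier in free energy (harmonic, 1 M) above the separated molecules at ωB97M-V/def2-TZVP//B3LYP-D3(BJ)/def2-SVP in the gas phase.

With that reference and the other treatment of the soft modes, the saddle point has a 28.3 kcal/mol barrier in free energy (low modes after Grimme, 1 M) above the separated molecules at ωB97M-V/def2-TZVP//B3LYP-D3(BJ)/def2-SVP in the gas phase.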